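Student: How high is the barrier when `[H]/N=C(\C)C(C)(C)C(C)(N)O` splits into `CC(C)=C(C)N` and `[H]/N=C(\C)O`, and what does the transition state look like?

Tutor: Let us begin where a forecaster began who saw only the structures. The forecaster pictured a fragmentation in one cyclic motion, with a hydrogen handed across while a carbon-carbon bond gives way. The forecaster expected no charged intermediate on the way.

Here is what the drawing itself says. In `[H]/[N:5]=[C:8](\C)[C:6](C)(C)[C:3](C)(O)[NH2:9]` the amino nitrogen N9 carries H9 and sits on C3, which also bears a methyl group and a hydroxyl group. C3 is joined to C6, a carbon with two methyl groups, and C6 is joined to the imine carbon C8, whose nitrogen is N5. To reach the products, N9-H9 breaks, N5-H9 forms and C6-C3 breaks. The reacting atoms form a ring of six atoms at the transition state.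

From there the forecaster reasoned toward the barrier. It reasoned that both ends of the carbon-carbon bond are heavily substituted, so that stretching it should cost less than in a plainer skeleton. The forecaster thought that the lone pairs of the hydroxyl oxygen would steady positive character developing at C3. It reasoned that the lone pair of the amino nitrogen would push into the new double bond and make that nitrogen a willing giver of its hydrogen. Against this, the forecaster judged that cleaving a carbon-carbon single bond within one molecule, with no base to help, would stay costly. As to geometry, the forecaster expected the carbon-carbon bond to be stretched a good way past its resting length. It expected the hydrogen to lie about midway between the two nitrogens. The forecaster concluded that the transition state would be central.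

Now to the calculation, geometry first. The carbon-carbon bond starts from a C6-C3 distance of 1.59 Å at the reactant end of the path. At the saddle point the optimised structure has a C6-C3 distance of 2.29 Å at the transition state. For this bond, the forecast of 2.15 Å for C6-C3 came out 0.14 Å too short, which counts as a hit.

Next the hydrogen. It begins with an N9-H9 distance of 1.02 Å at the reactant end of the path. On its way across, the structure shows an N9-H9 distance of 1.25 Å at the transition state, and the forecast of 1.30 Å for N9-H9 came out 0.05 Å too long, which counts as a hit. On the receiving side the calculation finds an N5-H9 distance of 1.33 Å. The saddle point carries a single imaginary frequency of 1357i cm-1; of the stretching of the three forming and breaking bonds in the imaginary mode, N5-H9 makes up 52%, and of the stretching of the three forming and breaking bonds in the imaginary mode, N9-H9 makes up 48%.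

How far have the bonds come? One convention is needed: by bond order is meant the Wiberg bond order in the IAO basis, by charge the IAO charge, at B3LYP-D3(BJ)/def2-SVP. For the hydrogen, N9-H9 stands at 46% of its change in bond order at the transition state, and N5-H9 stands at 46% of its change in bond order. For the carbon skeleton, C6-C3 stands at 64% of its change in bond order. Over all of them, on average the three forming and breaking bonds stand at 52% of their change in bond order. On the place of the saddle point along the way, the blind forecast that the transition state would be central holds: this is a central transition state.

That leaves your question about the height. A word on the energies: energies are given in electronic energy at ωB97M-V/def2-TZVP//B3LYP-D3(BJ)/def2-SVP in the gas phase, unless something else is named, and a barrier is counted from the minimum at the reactant end of the path. Between the two ends there is a 2.4 kcal/mol reaction energy in electronic energy between the minima at the two ends of the path at ωB97M-V/def2-TZVP//B3LYP-D3(BJ)/def2-SVP in the gas phase. The climb to the saddle point comes out as a 40.2 kcal/mol barrier in electronic energy above the minimum at the reactant end of the path at ωB97M-V/def2-TZVP//B3LYP-D3(BJ)/def2-SVP in the gas phase. The blind forecast of 36.0 kcal/mol for the barrier in electronic energy above the minimum at the reactant end of the path at ωB97M-V/def2-TZVP//B3LYP-D3(BJ)/def2-SVP in the gas phase came out 4.2 kcal/mol too low.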